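Let us take this one slowly, starting with what you can see in the drawings. One partner is `CC[CH:3]=[N+:4]=[N-:8]`. Its reacting carbon C3 carries an ethyl group and one hydrogen, and it is joined to N4, which bears the formal positive charge. N4 in turn is joined to the terminal N8, which bears the formal negative charge. The other partner is `C[C:5]1=[CH:6]C1`, a ring of three carbons with one double bond. Of the two carbons of that double bond, C5 carries a methyl group and C6 carries a hydrogen. A methylene carbon links them and closes the small ring.

What has to happen to reach `CC[C@@H:3]1[N:4]=[N:8][C@@:5]2(C)C[C@@H:6]12`? Two new bonds are needed. C3-C6 forms, and N8-C5 forms. In the drawn product the ethyl-bearing carbon is thus attached to the hydrogen-bearing ring carbon, and the terminal nitrogen to the methyl-bearing one. C3-N4 drops to a single bond, and C6-C5 drops to a single bond. The atoms C3, N4, N8, C5 and C6 make up a new ring, and it shares the C6-C5 edge with the old small ring. At the transition state the reacting atoms form a ring of five atoms.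

Now the open questions. How high is the climb? Where on the path does the top lie? How does each of the two new bonds stand at the two ends of the stretch in which the bonds change?

You need two conventions in hand. For the energies: unless something else is named, an energy here is an electronic energy at B3LYP-D3(BJ)/def2-SVP in the gas phase, and a barrier is counted from the complex of the two partners. For the bonds: the bond orders are of Wiberg's kind, in the IAO basis.

Begin at the reactant end and look at the two gaps, from C3 to C6 and from N8 to C5. The calculation finds that 4% into the stretch of the path in which the bonds change, the electronic energy at B3LYP-D3(BJ)/def2-SVP in the gas phase stands at 5.9 kcal/mol above the complex of the two partners; C3-C6 is 2.60 Å long (bond order 0.07), N8-C5 is 2.69 Å long (0.06).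

How is the path built overall? In the calculation, the path has a single stage. Where is the top? The computed path answers: the transition state comes at 28% of the stretch of the path in which the bonds change. And how is that position to be called? Here judged by how far the bond changes have come, the transition state is early.

How high is that top? The climb comes out as a barrier of 10.4 kcal/mol in electronic energy above the complex of the two partners at B3LYP-D3(BJ)/def2-SVP in the gas phase. A second energy on the same geometry yields a barrier of 12.7 kcal/mol in electronic energy above the complex of the two partners at ωB97M-V/def2-TZVP//B3LYP-D3(BJ)/def2-SVP in the gas phase.

What of the two new bonds on the way? For the carbon-carbon one, C3-C6 reaches half of its change at 42% of the stretch of the path in which the bonds change. For the nitrogen-carbon one, N8-C5 reaches half of its change at 52% of that stretch.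

Finally, go to the product end and look once again at the same two distances, and at where the energy now stands. There, 99% into the stretch of the path in which the bonds change, the electronic energy at B3LYP-D3(BJ)/def2-SVP in the gas phase stands at 48.3 kcal/mol below the complex of the two partners; C3-C6 is 1.57 Å long (bond order 0.97), N8-C5 is 1.61 Å long (0.91).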